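How long is the forming bond at the transition state of the step below, and how large is the barrier?

The reaction as drawn is `Clc1cc(ccc1[C@H]([C:7](C(c1ccc(cc1)OC)=O)=[CH2:6])OC(C)=O)Cl.C[CH:5]C>>C(=O)([C:7]([CH2:6][CH:5](C)C)[C@@H](c1ccc(cc1Cl)Cl)OC(C)=O)c1ccc(OC)cc1`.

The change drawn is an addition of a carbon radical to the unsubstituted end of an alkene that bears a carbonyl group.

The structures give the bond changes. In the substrate, C6 and C7 share the double bond. C6 is the methylene end and carries two hydrogens. C7 carries two groups: a carbonyl group joined to a benzene ring with a methoxy group, and a stereogenic carbon holding an acetoxy group and a benzene ring with two chlorines. In the isopropyl radical, the unpaired electron sits on C5, which bears two methyl groups and one hydrogen.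

One bond forms, C6-C5, and none is drawn as breaking. C6-C7 becomes single. In the product, the radical carbon is C7, which sits between the carbonyl group and the stereogenic carbon.

Two geometric questions are open. How long is C6-C5 in the transition structure, and how much has C6-C7 stretched there?

The calculation places the new bond at C6-C5 at 2.41 Å at the saddle, and then C6-C5 at 1.54 Å at the end of the path. The alkene bond shows C6-C7 of length 1.33 Å in the path's first minimum, C6-C7 at 1.35 Å in the transition state and C6-C7 at 1.49 Å at the product end of the path.

What remains is the energy of the step. All energies here share one frame: energies are gas-phase electronic energy, counted from the complex of the two partners.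

The origin of both energies and geometries is OrbMol v2, a neural network potential.

For this pair of partners, the calculation yields a barrier of 2.1 kcal/mol. Just one starting conformer and arrangement of the partners was followed.

The step as a whole comes out with a -32.8 kcal/mol reaction energy, between the minima at either end. The potential imitates ωB97M-V in def2-TZVPD.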